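I start with the drawing: `C(C=C(C)C)N/C(NCCCCNC(=O)c1ccc(cc1)-[c:5]1[n:1][n:10][c:7](C)[n:8][n:11]1)=N/[H].[CH:6]1=[CH:9]CC1>>[N:10]1=[N:1][C@:5]2(c3ccc(C(NCCCCN/C(NCC=C(C)C)=N\[H])=O)cc3)[C@@H:6]3[C@H:9]([C@@:7]1(C)[N:8]=[N:11]2)CC3`. I read the substrate's six-membered ring: four nitrogens and two carbons. C5 carries a benzene ring, and that benzene ring carries an amide group at its opposite position. C7 carries a methyl group. The two ring carbons bear different groups. In the cyclobutene, C6 and C9 are the alkene carbons, and each bears one hydrogen and one ring methylene. The long chain behind the amide holds an alkene of its own, but it has no reacting atom. I leave it aside.

Now the bonds. Two bonds form: C5-C6 and C7-C9. C6-C9 drops to a single bond. C5-N1, C5-N11, N10-C7 and C7-N8 each drop to a single bond. N1-N10 turns into a double bond, and N8-N11 becomes double. This is a cycloaddition of an alkene to a tetrazine, as far as the bicycle that still holds nitrogen.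

That leaves my questions. With a benzene ring on C5 and a methyl group on C7, do the two new bonds look alike at the transition state? Which partner gives up charge? How high is the barrier, and where does the step end? I take them one at a time. OrbMol v2 (a neural network potential) supplied coordinates and energies. The potential was built to copy ωB97M-V/def2-TZVPD. Geometries and energies both include a correction from a small network taught on related steps at the potential's target DFT level.

I go to the transition state. Which new bond is the shorter one there? C7-C9 at the saddle point, 2.11 Å, is shorter than C5-C6, 2.18 Å. For comparison I take C5-C6 at 1.55 Å in the path's last minimum and C7-C9 at 1.54 Å at the path's end.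

Next, the bonding itself. Charges and Wiberg bond orders were taken from GFN2-xTB. For the new bonds I find a bond order of 0.28 for C5-C6 at the saddle and a bond order of 0.32 for C7-C9. What about the alkene of the cyclobutene? The calculation finds a bond order of 1.52 for C6-C9. I turn to the nitrogen pairs in the ring: a bond order of 1.55 for N1-N10 and a bond order of 1.54 for N8-N11.

Which partner gives electrons? The cyclobutene has given up electron density at the saddle point, and the substrate has taken up electron density at the saddle point.

Now the height. Gas-phase electronic energy is meant, counted from the partners' complex. The computation gives a barrier of 15.2 kcal/mol. Where does the step end? The computed figure for the step is a reaction energy that comes to -23.9 kcal/mol between the path's two minima. Just one starting conformer and arrangement of the partners was followed.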